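Methoxy member: `[CH:8]#[N+:7][NH-:1].CO/[CH:3]=[CH:4]\C>>CO[C@H:3]1[NH:1][N:7]=[CH:8][C@H:4]1C`

Ethyl member: `[CH:8]#[N+:7][NH-:1].CC/[CH:3]=[CH:4]\C>>CC[C@H:3]1[NH:1][N:7]=[CH:8][C@H:4]1C`

The two reactions shown share their class: either one, taken from left to right as drawn, is a 1,3-dipolar cycloaddition of a nitrile imine to an alkene.

One change between the two: the group on C3 is methoxy in the methoxy member and ethyl in the ethyl member. Left-hand side of each: the nitrile imine, with a plus charge on N7 and a minus charge on N1, beside an open-chain alkene with a C4-C3 double bond. Right-hand side of each: one molecule with a five-membered ring of C3, N1, N7, C8 and C4, and no formal charges. The new bonds are the same in both members: C8-C4 forms and N1-C3 forms. C4-C3 drops to a single bond, and C8-N7 goes from triple to double. No pair of atoms loses its bond altogether. On the left, the changed group sits on alkene carbon C3, an atom whose bonds change. On the right, it sits on the same atom, now a ring carbon bonded to N1. The methoxy group is attached through its oxygen, the ethyl group through its methylene carbon.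

What is compared throughout is the electronic reaction energy at B3LYP-D3(BJ)/def2-SVP; the four numbers rest on the structures optimised in the gas phase; lower means further towards the negative; at 1.0 kcal/mol or less apart, two reaction energies are too close to call; both reaction energies are defined alike: the difference between the separate, relaxed molecules of the two sides, with the left-hand side subtracted.

The methoxy member's reaction energy in the gas phase amounts to -64.0 kcal/mol, the ethyl member's to -62.6 kcal/mol, so that the methoxy member lies 1.4 kcal/mol lower.

For the reaction energy in a conductor-like polarizable continuum model of acetonitrile the calculation returns -62.8 kcal/mol for the methoxy member and -61.5 kcal/mol for the ethyl member; the difference comes to 1.3 kcal/mol, and the lower value belongs to the methoxy member.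

On paper, the ethyl member's reaction forwards and the methoxy member's backwards add up to an exchange, whose energy is the ethyl member's reaction energy less the methoxy member's.

From the gas phase to the conductor-like model of acetonitrile, +1.2 kcal/mol is the shift of the methoxy member's reaction energy and +1.1 kcal/mol that of the ethyl member's; with its sign, the difference is +1.4 kcal/mol before and +1.3 kcal/mol after the change, 0.1 kcal/mol apart.

For this class the count runs over 149 pairs, which draw on 178 reactions: the median shift of a reaction energy is 1.1 kcal/mol in size, the median change of a difference 0.8 kcal/mol; eight in ten differences change by 1.2 kcal/mol or less; a lower member is named in the gas phase in 101 pairs; in the conductor-like model of acetonitrile that member stays lower in 87, gives way in none, and the call is too close in 14; this pair was itself counted.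

On a further pair from this class, take the difference in the conductor-like model of acetonitrile to be its value in the gas phase: within 1.2 kcal/mol of that value eight times out of ten; in 87 of the 101 ranked pairs the lower member stays the same; for a single reaction energy the median shift is 1.1 kcal/mol, above the difference's 0.8 kcal/mol yet under two times that; agreement between the two settings is counted; the accuracy of the continuum model is a separate matter.

The rule, applied to this pair, misses by 0.1 kcal/mol, within the 1.2 kcal/mol allowed; the ranking is the same both times: the methoxy member lies lower in the gas phase and in the conductor-like model of acetonitrile.

How often such an estimate holds was counted on some computed cases of the class; for further cases it may hold less often.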